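`COC(=O)C[N+:5](=[CH2:7])[O-:2].CN(C)/[CH:9]=[CH:4]/C#N`

Start with the ring of five atoms in which the bonds change: C7, N5 and O2 from one partner, C4 and C9 from the other. Follow it round: C7 to N5, N5 to O2, O2 to C9, C9 to C4, and C4 back to C7. Here is the reaction as drawn, with those atoms labelled: `COC(=O)C[N+:5](=[CH2:7])[O-:2].CN(C)/[CH:9]=[CH:4]/C#N>>COC(=O)C[N:5]1[CH2:7][C@@H:4](C#N)[C@H:9](N(C)C)[O:2]1`. As drawn, from left to right, this step is a 1,3-dipolar cycloaddition of a nitrone to an alkene.

Now read the two partners. In `[CH2:7]=[N+:5]([O-:2])CC(=O)OC`, N5 carries the formal positive charge and is joined to C7 by a double bond and to O2 by a single bond. O2 carries the formal negative charge, and a methylene link on N5 leads to the methyl ester group. In `CN(C)/[CH:9]=[CH:4]/C#N`, C9 bears the dimethylamino group, C4 bears the cyano group, and a double bond joins C9 to C4. Two bonds form: C7-C4 and O2-C9. C7-N5 drops to a single bond, and C4-C9 drops to a single bond. You end up with the five-membered ring of `COC(=O)C[N:5]1[CH2:7][C@@H:4](C#N)[C@H:9](N(C)C)[O:2]1`, in which N5 and O2 stay joined, the cyano group stands on C4, the dimethylamino group stands on C9, and the ester side chain stays on N5. The transition state on this path is exo, with the cyano group as the reference group.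

You can now walk the path from the reactant end towards the product end. One convention for what comes: unless something else is named, barriers are counted from the complex of the two partners and given in electronic energy, in the gas phase, at B3LYP-D3(BJ)/def2-SVP. Charges are IAO charges and bond orders are Wiberg bond orders in the IAO basis. The path has a single stage.

Keep your eye on C7-C4 and O2-C9: 1% of the way along the stretch of the path in which the bonds change, the electronic energy at B3LYP-D3(BJ)/def2-SVP in the gas phase lies 7.4 kcal/mol above the complex of the two partners; C7-C4 measures 2.75 Å (bond order 0.05), O2-C9 measures 2.58 Å (0.05).

Where does the transition state lie? The transition state is reached at 47% of the stretch of the path in which the bonds change. How high is it? The climb comes to a barrier of 18.6 kcal/mol at B3LYP-D3(BJ)/def2-SVP in the gas phase, in electronic energy, above the complex of the two partners. Beside it stands a barrier of 21.2 kcal/mol at ωB97M-V/def2-TZVP//B3LYP-D3(BJ)/def2-SVP in the gas phase, in electronic energy, above the complex of the two partners. Early, central or late? Early or late is judged here by the bond orders: on average the two forming bonds have come 40% of their way at the transition state (early under 40%, late over 60%), which makes it central; the place on the way, in per cent of the stretch, is a second measure.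

Back to C7-C4 and O2-C9 now: 73% of the way along the stretch of the path in which the bonds change, the electronic energy at B3LYP-D3(BJ)/def2-SVP in the gas phase lies 9.5 kcal/mol above the complex of the two partners; C7-C4 measures 1.73 Å (bond order 0.81), O2-C9 measures 1.93 Å (0.52).

The path goes on beyond the point at 73% of that stretch: the energy there is still 17.5 kcal/mol above the minimum at the product end of the path. The calculation gives a reaction energy of -8.0 kcal/mol at B3LYP-D3(BJ)/def2-SVP in the gas phase, in electronic energy, between the minima at the two ends of the path. On the same geometries the more reliable ωB97M-V/def2-TZVP gives this step a reaction energy of -17.1 kcal/mol.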